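What is the barrier of this step in two kinds of calculation, where does it stand among steps of its sort, and what do I allow for on a next one?

Start with the drawing, `C=[C:8]1[NH:2][C:4]1(C(=O)O)[NH:9]C>>[H]/[N:2]=[C:4](/C(=O)O)[C:8](=C)[NH:9]C`: the carbon C4 carries a carboxylic acid group and a methylamino nitrogen, N9, and its neighbour C8 carries a methylene group through a double bond. In this step, as in every member of its class, a carbon-nitrogen bond forms, two carbon-nitrogen bonds break and a carbon-nitrogen single bond becomes a double bond; the members are steps that start from one molecule, all from a public data set and recomputed here. The sorting looks at the changing bonds and at which of them share an atom, at nothing beyond in the molecule; the members hold up to 10 non-hydrogen atoms.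

Now look at the reactant more closely. It is one molecule built on a three-membered ring of C4, C8 and the nitrogen N2, which bears one hydrogen. N9 stands outside that ring, and its own substituents are a methyl group and one hydrogen. C8 bears no hydrogen. In this step N9-C4 breaks and the new bond N9-C8 forms. The ring opens where C8-N2 breaks, and C4-N2 rises to a double bond. At the saddle point the reacting atoms N9, C8, N2 and C4 form a ring of four atoms. The product `[H]/[N:2]=[C:4](\[C:8](=C)[NH:9]C)C(=O)O` is an open chain, with N2 as a terminal nitrogen and N9 as an amino group on C8.

Counted from the minimum at the reactant end of the path: electronic energies, gas phase, geometries from B3LYP-D3(BJ)/def2-SVP throughout. The barrier of this step: 75.7 kcal/mol at M06-2X/def2-TZVP; 72.2 kcal/mol at ωB97M-V/def2-TZVP; the move, -3.5 kcal/mol. The class's own record, 162 steps computed alike: a median move of -1.2 kcal/mol, eight of ten from -1.9 kcal/mol to -0.5 kcal/mol: this step lies under the lower end of that span. For a next step of this class computed alike, add the class's median to its barrier at M06-2X/def2-TZVP and allow 0.7 kcal/mol either way for the barrier at ωB97M-V/def2-TZVP: in the class itself that held for eight of ten or more of the steps. Left as it stands, this step's 75.7 kcal/mol at M06-2X/def2-TZVP lies 3.5 kcal/mol from its barrier at ωB97M-V/def2-TZVP; once the median is added the distance is 2.3 kcal/mol (the sum: 74.5 kcal/mol): outside the allowance. This step is one of the 162 steps counted.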